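Which bonds have to be made and broken in `[H]/N=[CH:2]/[C:1](C)=[C:8](/N)[N:3](N)N>>C[C:1]#[C:8]N.[H]/N=[CH:2]/[N:3](N)N`, and what barrier does this step have? A class here gathers steps in which the same bonds change; in this step a carbon-nitrogen bond forms, a carbon-carbon bond breaks, a carbon-nitrogen bond breaks and a carbon-carbon double bond becomes a triple bond; its fellow members are steps that start from one molecule, from a public data set, recomputed here. The class takes in which changing bonds share an atom and leaves out all else in a structure; in size the members go up to 10 non-hydrogen atoms. N3-C2 has to be made, and C1-C2 and N3-C8 have to be broken. The reactant is a single acyclic molecule built around the double bond C8-C1. Besides C8, atom C1 bears a methyl group and C2. C2 bears one hydrogen and a double bond to an imine nitrogen, which carries a hydrogen of its own. Besides C1, atom C8 bears an amino group and N3, and N3 bears two amino groups. C2, with its hydrogen and its imine group, passes from C1 to N3, and N3 gives up C8 in the same step. At the saddle point the reacting atoms C1, C2, N3 and C8 form a ring of four atoms. Two molecules come out. One has the new triple bond C8-C1, with the methyl group as the one remaining substituent on C1 and the amino group as the one remaining substituent on C8. The other has the new bond N3-C2, and C2 now bears its hydrogen, the imine nitrogen and N3. Barriers from the minimum at the reactant end of the path, in electronic energy, in the gas phase, on geometries optimised at B3LYP-D3(BJ)/def2-SVP. 86.8 kcal/mol at M06-2X/def2-TZVP, 85.8 kcal/mol at ωB97M-V/def2-TZVP: this step's barrier moves by -1.0 kcal/mol between the two. That move has a median of -1.4 kcal/mol in its class (56 steps computed alike) and runs from -2.4 kcal/mol to -0.4 kcal/mol in eight of ten: this step lies inside that span. For a next step computed alike expect the barrier at ωB97M-V/def2-TZVP within 1.0 kcal/mol of its barrier at M06-2X/def2-TZVP plus the class's median: eight of ten or more of the counted steps lay inside. Taken as it is, this step's barrier at M06-2X/def2-TZVP misses the one at ωB97M-V/def2-TZVP by 1.0 kcal/mol; adding the median gives 85.4 kcal/mol and leaves 0.4 kcal/mol: within the allowance. This step is one of the 56 steps counted.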